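Look first at what sits on the reacting atoms of `C[C@@H:7]1[C:1](=O)[O:6][CH2:4][CH:5]=[C:3]1c1ccccc1`. You have a six-membered ring with an ester group built into it. The ring oxygen O6 is joined to the carbonyl carbon C1 and to the methylene carbon C4. C1 is also joined to C7, and C7 carries a methyl group and one hydrogen. C7 is joined to C3, and C3 carries the phenyl group. C3 is double-bonded to C5, and C5 closes the ring through C4.

What can leave this ring? C1 with its two oxygens can go as carbon dioxide, `O=[C:1]=[O:6]`. For that, C7-C1 breaks and C4-O6 breaks. O6-C1 rises to a double bond. In the carbon chain left behind, C7-C3 rises to a double bond, C5-C4 rises to a double bond, and C3-C5 drops to a single bond. In labels, the change is `C[C@@H:7]1[C:1](=O)[O:6][CH2:4][CH:5]=[C:3]1c1ccccc1>>C/[CH:7]=[C:3](/c1ccccc1)[CH:5]=[CH2:4].O=[C:1]=[O:6]`.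

So where is the fork? Both paths start from the same reactant and change the same bonds. They part only in the shape of the new double bond at C7. The E-alkene path ends in the diene `C=C/C(=C\C)c1ccccc1`, where the methyl group stands across that double bond from the phenyl group. The Z-alkene path ends in the diene `C=C/C(=C/C)c1ccccc1`, where the methyl group stands on the same side as the phenyl group.

What can you say from the structures alone? The forecaster pictured C7, C3, C5 and C4 close to one plane at the transition state. A methyl group on the inner side of that frame would press against the inner hydrogen on C4. That inner place should fall to the E-alkene path. The Z-alkene path should put the methyl group on the outer side, next to the phenyl group. The forecaster reasoned that the phenyl group could twist out of the plane and ease that contact. The forecaster expected that the Z-alkene path would have the lower barrier, by a margin that would reflect the difference between the two contacts.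

Energies are given in electronic energy at ωB97M-V/def2-TZVP//B3LYP-D3(BJ)/def2-SVP in the gas phase, unless something else is named, and a barrier is counted from the reactant at its lowest located minimum. Now the two barriers. The blind forecast that the Z-alkene path would have the lower barrier holds: the barrier in electronic energy above the reactant at its lowest located minimum at ωB97M-V/def2-TZVP//B3LYP-D3(BJ)/def2-SVP in the gas phase on the E-alkene path, 47.3 kcal/mol, is higher than that on the Z-alkene path, 43.0 kcal/mol. As for the distance between them, the blind forecast of 2.5 kcal/mol for the gap by which the Z-alkene path would lie below the other, both barriers taken in electronic energy above the reactant at its lowest located minimum at ωB97M-V/def2-TZVP//B3LYP-D3(BJ)/def2-SVP in the gas phase, came out 1.8 kcal/mol too small, which counts as a hit.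

Where does that leave the fork? The Z-alkene path is favoured over the E-alkene path, of the paths computed, and the barrier in electronic energy above the reactant at its lowest located minimum at ωB97M-V/def2-TZVP//B3LYP-D3(BJ)/def2-SVP in the gas phase of the Z-alkene path lies 4.3 kcal/mol below that of the E-alkene path.

What do the two transition states look like? By bond order is meant the Wiberg bond order in the IAO basis, by charge the IAO charge, at B3LYP-D3(BJ)/def2-SVP. Start on the E-alkene path, where the optimised structure has C7-C1 at 1.72 Å and C4-O6 at 2.23 Å at the E-alkene transition state. Of these two breaking bonds, at the E-alkene transition state, C4-O6 is further along than C7-C1. Now you turn to the Z-alkene path, with C7-C1 at 1.76 Å and C4-O6 at 2.19 Å at the Z-alkene transition state. Here too, at the Z-alkene transition state, C4-O6 is further along than C7-C1. How do you place these structures along their paths? The transition state is central in both paths.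

Now hold the two structures side by side, one bond at a time. C7-C1 at the Z-alkene transition state, 1.76 Å, is longer than that bond at the E-alkene transition state, 1.72 Å. C4-O6 at the Z-alkene transition state, 2.19 Å, is shorter than that bond at the E-alkene transition state, 2.23 Å.

What about the charges on the four atoms of the breaking bonds? The two paths are about the same in the charge on C7, the charge on C4, the charge on O6 and the charge on C1, all at the transition state.

Next come the two ends of each path, the reactant on one side and the diene with carbon dioxide on the other. The reaction energy in electronic energy between the separate, relaxed molecules of the two sides at ωB97M-V/def2-TZVP//B3LYP-D3(BJ)/def2-SVP in the gas phase on the Z-alkene path, 1.0 kcal/mol, is lower than that on the E-alkene path, 2.5 kcal/mol.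

One more pair of barriers closes the case. The barrier in electronic energy above the reactant at its lowest located minimum at B3LYP-D3(BJ)/def2-SVP in the gas phase on the E-alkene path, 42.0 kcal/mol, is higher than that on the Z-alkene path, 37.6 kcal/mol.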